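Take the reaction as drawn, `C/[N:6]=[N+:7](\C)[N-:9]C1CCC1.C[C:4]#[CH:1]>>C[N:6]1[N:7](C)[N:9](C2CCC2)[CH:1]=[C:4]1C`, and look at what sits on the reacting atoms. On the three-nitrogen chain, N6 carries a methyl group, N7 carries a methyl group and the positive charge, and N9 carries a cyclobutyl ring and the negative charge. On the triple bond, C4 carries a methyl group and C1 carries a hydrogen. What has to happen? Two bonds form, N6-C4 and N9-C1, so a ring of five atoms closes. In that ring N6-N7 drops to a single bond, and C4-C1 stands as a double bond.

As drawn, from left to right, this step is a 1,3-dipolar cycloaddition of an azimine to an alkyne.

How high is the barrier to this step? And when somebody quotes that barrier, which number do you take: which kind of energy, which level, which medium? Let us fix a reference. What follows is electronic energy at ωB97M-V/def2-TZVP on geometries from B3LYP-D3(BJ)/def2-SVP in the gas phase, with each barrier counted from the separated molecules, wherever nothing else is named. For this saddle point the calculation gives a 26.9 kcal/mol barrier in electronic energy above the separated molecules at ωB97M-V/def2-TZVP//B3LYP-D3(BJ)/def2-SVP in the gas phase.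

Now walk through the kinds of energy at that same saddle point, starting from the bare electronic energy. The first stop is a 27.9 kcal/mol barrier in electronic energy with zero-point energy above the separated molecules at ωB97M-V/def2-TZVP//B3LYP-D3(BJ)/def2-SVP in the gas phase. What is the enthalpy of activation? It is the heat taken up at constant pressure on the way to the saddle point. Here you find a 27.3 kcal/mol barrier in enthalpy above the separated molecules at ωB97M-V/def2-TZVP//B3LYP-D3(BJ)/def2-SVP in the gas phase. The next stop is a 39.6 kcal/mol barrier in free energy (harmonic, 1 atm) above the separated molecules at ωB97M-V/def2-TZVP//B3LYP-D3(BJ)/def2-SVP in the gas phase. Seen from the geometry's own level, the barrier, counted from the separated molecules, rises by 12.7 kcal/mol when free energy (harmonic, 1 atm) takes the place of electronic energy at B3LYP-D3(BJ)/def2-SVP in the gas phase. What hangs on the treatment of the low modes? The computed value is a 39.9 kcal/mol barrier in free energy (low modes after Grimme, 1 atm) above the separated molecules at ωB97M-V/def2-TZVP//B3LYP-D3(BJ)/def2-SVP in the gas phase. And the standard state? With the harmonic treatment you get a 37.8 kcal/mol barrier in free energy (harmonic, 1 M) above the separated molecules at ωB97M-V/def2-TZVP//B3LYP-D3(BJ)/def2-SVP in the gas phase. With the Grimme treatment you get a 38.0 kcal/mol barrier in free energy (low modes after Grimme, 1 M) above the separated molecules at ωB97M-V/def2-TZVP//B3LYP-D3(BJ)/def2-SVP in the gas phase.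

Now keep the geometries and change the level. The barrier in electronic energy above the separated molecules in the gas phase, always with the saddle point and the minima on both sides as optimised at B3LYP-D3(BJ)/def2-SVP, comes to 22.3 kcal/mol at B3LYP-D3(BJ)/def2-SVP, 23.8 kcal/mol at PBE0-D3(BJ)/def2-TZVP, 25.4 kcal/mol at ωB97X-D/def2-SVP and 26.9 kcal/mol at ωB97M-V/def2-TZVP. What does each route amount to on its own? Going from B3LYP-D3(BJ)/def2-SVP to PBE0-D3(BJ)/def2-TZVP//B3LYP-D3(BJ)/def2-SVP, in electronic energy in the gas phase, raises the barrier, counted from the separated molecules, by 1.5 kcal/mol. Alongside it, going from B3LYP-D3(BJ)/def2-SVP to ωB97X-D/def2-SVP//B3LYP-D3(BJ)/def2-SVP, in electronic energy in the gas phase, raises the barrier, counted from the separated molecules, by 3.1 kcal/mol.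

What about a solvent? Start with acetonitrile: at B3LYP-D3(BJ)/def2-SVP, in electronic energy, a conductor-like polarizable continuum model of acetonitrile in place of the gas phase moves the barrier, counted from the separated molecules, by 0.0 kcal/mol: the two values count as about the same. The second model of it gives this: at B3LYP-D3(BJ)/def2-SVP, in electronic energy, the SMD (solvation model based on density) continuum model of acetonitrile in place of the gas phase moves the barrier, counted from the separated molecules, by 0.3 kcal/mol: the two values count as about the same. Then toluene: at B3LYP-D3(BJ)/def2-SVP, in electronic energy, a conductor-like polarizable continuum model of toluene in place of the gas phase moves the barrier, counted from the separated molecules, by 0.1 kcal/mol: the two values count as about the same. Its second model gives this: at B3LYP-D3(BJ)/def2-SVP, in electronic energy, the SMD (solvation model based on density) continuum model of toluene in place of the gas phase moves the barrier, counted from the separated molecules, by 0.3 kcal/mol: the two values count as about the same.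

Where does the step lead? The step has a -46.3 kcal/mol reaction energy in electronic energy between the minima at the two ends of the path at ωB97M-V/def2-TZVP//B3LYP-D3(BJ)/def2-SVP in the gas phase. It also has a -44.0 kcal/mol reaction energy in electronic energy between the minima at the two ends of the path at B3LYP-D3(BJ)/def2-SVP in the gas phase.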